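`C1CCC(/[CH:2]=[CH:8]\[CH2:3][O:4][C:5]#[N:6])C1>>C1CCC([C@@H:2]([N:6]=[C:5]=[O:4])[CH:8]=[CH2:3])C1`

`c1ccc(/[CH:2]=[CH:8]\[CH2:3][O:4][C:5]#[N:6])cc1>>c1ccc([C@H:2]([N:6]=[C:5]=[O:4])[CH:8]=[CH2:3])cc1`

The two reactions shown share their class: either one, taken from left to right as drawn, is a [3,3]-sigmatropic rearrangement of an allylic cyanate or thiocyanate to an isocyanate or isothiocyanate.

The single change between the two structures is one group: a cyclopentyl ring in the cyclopentyl member, a phenyl ring in the phenyl member. On the left-hand side of each reaction stands an allylic cyanate: the methylene carbon C3 carries the oxygen O4, O4 is bonded to C5, and C5 holds the terminal nitrogen N6 by a triple bond, while C3 is joined to C8, the alkene partner of C2. On the right-hand side stands an allylic isocyanate, with C5 between N6 and O4 and with C8 and C3 as a vinyl group on C2. The new bond on the right-hand side is N6-C2, and O4-C3 breaks. C8-C2 drops to a single bond and C3-C8 rises to a double bond. C5-O4 rises to a double bond and N6-C5 drops to a double bond. On each side the changed group stands on C2, itself an atom whose bonds change: on the left-hand side C2 is an alkene carbon, on the right-hand side it is the saturated carbon bearing N6.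

What is compared throughout is the reaction energy at B3LYP-D3(BJ)/def2-SVP in the gas phase; the structures of reactants and products were optimised once, at B3LYP-D3(BJ)/def2-SVP, and their harmonic frequencies come from that level too; right-hand side less left-hand side, taken between the reactant and the product, each at its lowest located minimum: that is either member's reaction energy; two reaction energies within 1.0 kcal/mol of each other are too close to call; otherwise the more negative one is named as the lower; zero-point correction means adding, for each molecule, the energy that its harmonic vibrations keep at absolute zero. Taken in electronic energy, the reaction energy is -30.2 kcal/mol in the cyclopentyl member's case and -27.6 kcal/mol in the phenyl member's: a difference of 2.6 kcal/mol, and the cyclopentyl member lies lower. The reaction energies in the zero-point-corrected energy are -30.1 kcal/mol (the cyclopentyl member) and -28.0 kcal/mol (the phenyl member): the cyclopentyl member is lower in reaction energy by 2.1 kcal/mol. On paper, the phenyl member's reaction forwards and the cyclopentyl member's backwards add up to an exchange, whose energy is the phenyl member's reaction energy less the cyclopentyl member's. The shifts from electronic energy to the zero-point-corrected energy are +0.1 kcal/mol (the cyclopentyl member) and -0.4 kcal/mol (the phenyl member): the difference goes from +2.6 kcal/mol to +2.1 kcal/mol, a change of 0.5 kcal/mol. In this class, where 211 pairs of 154 reactions are counted, this change of the kind of energy shifts a reaction energy by 0.4 kcal/mol and the difference within a pair by 0.2 kcal/mol, median sizes; in eight pairs out of ten the difference changes by at most 0.4 kcal/mol; 152 pairs can be ranked in electronic energy, and in the zero-point-corrected energy the ranking is unchanged in 149, reversed in none and lost, as too close, in 3; this pair was itself counted for the class. Given a further pair from this class, the difference in the zero-point-corrected energy can be put equal to the one in electronic energy, a rule that is off by 0.4 kcal/mol or less eight times out of ten; the lower member stays the lower in 149 of 152 pairs that can be ranked; a difference changes by 0.2 kcal/mol in the median, a reaction energy on its own shifts by 0.4 kcal/mol: at least twice as much; agreement between the two settings is counted; the accuracy of the harmonic treatment is a separate matter. The rule, applied to this pair, misses by 0.5 kcal/mol, outside the 0.4 kcal/mol allowed; and the cyclopentyl member keeps the lower reaction energy from electronic energy to the zero-point-corrected energy.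

How often such an estimate holds was counted on some computed cases of the class; for further cases it may hold less often.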